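`O=[C:6]=[CH:4]/[CH:9]=[CH:5]\[CH:2]=[CH:3]/c1ccoc1`

Note to self: read the drawing before anything else. C3 carries one hydrogen and a furan ring, bound through one of its ring carbons, and its other neighbour is C2, an alkene carbon with one hydrogen. C6 is the ketene carbon: it holds the oxygen and C4, and it has no hydrogen. C4 has one hydrogen and no other substituent. Between C4 and C2 lie C9 and C5, each with one hydrogen. So C6 and C3 are the two ends of an open chain of six carbons, with the furan ring on one end and the oxygen on the other.

The reaction as drawn: `O=[C:6]=[CH:4]/[CH:9]=[CH:5]\[CH:2]=[CH:3]/c1ccoc1>>O=[C:6]1[CH:4]=[CH:9][CH:5]=[CH:2][C@@H:3]1c1ccoc1`. The step drawn here, read from left to right, is a six-electron ring closure of a dienylketene to a cyclohexa-2,4-dienone.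

Now compare the two sides, bond by bond. C6-C3 forms and closes the ring. C6-C4 drops to a single bond. C9-C5 drops to a single bond. C2-C3 drops to a single bond. C4-C9 rises to a double bond. C5-C2 rises to a double bond. The product is a six-membered carbon ring with a ketone group, and the furan ring is drawn alike on both sides. In the product, C3 is a ring carbon with a hydrogen, the furan ring, C2 and C6 on it.

Everything from here on comes from the calculation. The level is B3LYP-D3(BJ)/def2-SVP in the gas phase and the energies are given in electronic energy, unless something else is named; a barrier is counted from the minimum at the reactant end of the path. By bond order is meant the Wiberg bond order in the IAO basis.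

The atoms to watch are C6 and C3. 2% into the stretch of the path in which the bonds change, the electronic energy at B3LYP-D3(BJ)/def2-SVP in the gas phase stands at 5.7 kcal/mol above the minimum at the reactant end of the path; C6-C3 is 2.58 Å long (bond order 0.07).

Where does the transition state lie? The transition state comes at 41% of the stretch of the path in which the bonds change.

How far has the bond change come at that transition state? Judged by how far the bond change has come at the transition state, 32% (under 40% early, over 60% late), the transition state is early; the per cent of the stretch says where it lies on the way, which is another measure.

How high is the barrier? The calculation has a barrier in electronic energy above the minimum at the reactant end of the path at B3LYP-D3(BJ)/def2-SVP in the gas phase that comes to 12.5 kcal/mol. Next to it stands a barrier in electronic energy above the minimum at the reactant end of the path at ωB97M-V/def2-TZVP//B3LYP-D3(BJ)/def2-SVP in the gas phase that comes to 16.4 kcal/mol. The path runs in one stage.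

Now C6-C3 again. 50% into the stretch of the path in which the bonds change, the electronic energy at B3LYP-D3(BJ)/def2-SVP in the gas phase stands at 11.5 kcal/mol above the minimum at the reactant end of the path; C6-C3 is 2.10 Å long (bond order 0.43). The point at 50% of that stretch is not the path's end: its energy stands 33.5 kcal/mol above the minimum at the product end of the path. For the step as a whole, the calculation finds a -22.0 kcal/mol reaction energy in electronic energy between the minima at the two ends of the path at B3LYP-D3(BJ)/def2-SVP in the gas phase.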